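The ketone `COc1ccc([C:2]2=[CH:7][CH2:8][C:3](=[O:9])[C@@H:4]2C)cc1` is a five-membered ring with one carbon-carbon double bond. The carbonyl carbon C3 has C4 on one side, carrying a methyl group, and the methylene carbon C8 on the other. C4 is attached to C2, which carries the methoxyphenyl ring and is double-bonded to C7, and C7 is bonded to C8. As drawn, the step runs `COc1ccc([C:2]2=[CH:7][CH2:8][C:3](=[O:9])[C@@H:4]2C)cc1>>COc1ccc(/[C:2]([CH:7]=[CH2:8])=[CH:4]/C)cc1.[C-:3]#[O+:9]`. As drawn, from left to right, this step is a cheletropic loss of carbon monoxide from a cyclic ketone to a diene. C8-C3 and C4-C3 break, and C3 leaves with O9. C8-C7 rises to a double bond and C2-C4 rises to a double bond, while C7-C2 drops to a single bond.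

From these structures the forecaster reasoned that both bonds would break in one concerted step, with no intermediate. Breaking two carbon-carbon single bonds at once should cost more than the strong triple bond on the leaving fragment would repay. The forecaster expected only small help from the groups. The aryl group on C2 should conjugate with the growing diene, and the methyl group on C4 should ease the developing radical character at its end. The forecaster reasoned that two single bonds and a carbonyl double bond would be traded for a conjugated diene and the triple bond of carbon monoxide. It expected the aryl conjugation to push this balance a bit further toward the products. The step should release energy overall.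

What follows is electronic energy at ωB97M-V/def2-TZVP on geometries from B3LYP-D3(BJ)/def2-SVP in the gas phase wherever nothing else is named, with each barrier counted from the reactant at its lowest located minimum. For the climb to the saddle point, the calculation finds a barrier of 60.8 kcal/mol in electronic energy above the reactant at its lowest located minimum at ωB97M-V/def2-TZVP//B3LYP-D3(BJ)/def2-SVP in the gas phase. The blind forecast of 47.0 kcal/mol for the barrier in electronic energy above the reactant at its lowest located minimum at ωB97M-V/def2-TZVP//B3LYP-D3(BJ)/def2-SVP in the gas phase was 13.8 kcal/mol too low.

Zero-point energy comes in next. With it, the climb stands at a barrier of 57.9 kcal/mol in electronic energy with zero-point energy above the reactant at its lowest located minimum at ωB97M-V/def2-TZVP//B3LYP-D3(BJ)/def2-SVP in the gas phase. The enthalpy of activation is the heat taken up in going from the reactant to the saddle point at constant pressure. For this step the figure is a barrier of 58.5 kcal/mol in enthalpy above the reactant at its lowest located minimum at ωB97M-V/def2-TZVP//B3LYP-D3(BJ)/def2-SVP in the gas phase. Moving to free energy, the harmonic treatment brings a barrier of 56.8 kcal/mol in free energy (harmonic, 1 atm) above the reactant at its lowest located minimum at ωB97M-V/def2-TZVP//B3LYP-D3(BJ)/def2-SVP in the gas phase. Changing the standard state brings a barrier of 56.8 kcal/mol in free energy (harmonic, 1 M) above the reactant at its lowest located minimum at ωB97M-V/def2-TZVP//B3LYP-D3(BJ)/def2-SVP in the gas phase. Treating the low modes after Grimme brings a barrier of 57.1 kcal/mol in free energy (low modes after Grimme, 1 atm) above the reactant at its lowest located minimum at ωB97M-V/def2-TZVP//B3LYP-D3(BJ)/def2-SVP in the gas phase. With the standard state changed again, the figure is a barrier of 57.1 kcal/mol in free energy (low modes after Grimme, 1 M) above the reactant at its lowest located minimum at ωB97M-V/def2-TZVP//B3LYP-D3(BJ)/def2-SVP in the gas phase.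

Back in electronic energy, the reactant end of the path offers a second starting point, with a barrier of 60.7 kcal/mol in electronic energy above the minimum at the reactant end of the path at ωB97M-V/def2-TZVP//B3LYP-D3(BJ)/def2-SVP in the gas phase.

Last comes where the step leads. The step has a 27.4 kcal/mol reaction energy in electronic energy between the minima at the two ends of the path at ωB97M-V/def2-TZVP//B3LYP-D3(BJ)/def2-SVP in the gas phase. It also has a 31.6 kcal/mol reaction energy in electronic energy between the minima at the two ends of the path at B3LYP-D3(BJ)/def2-SVP in the gas phase. The products show a 27.1 kcal/mol reaction energy in electronic energy between the separate, relaxed molecules of the two sides at ωB97M-V/def2-TZVP//B3LYP-D3(BJ)/def2-SVP in the gas phase. The blind forecast of -10.0 kcal/mol for the reaction energy in electronic energy between the separate, relaxed molecules of the two sides at ωB97M-V/def2-TZVP//B3LYP-D3(BJ)/def2-SVP in the gas phase was 37.1 kcal/mol too low.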